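How much does the barrier of this step depend on the method of calculation, and what do I allow for on the next step of its kind?

The groups come straight off the structures in `C[c:5]1[n:1][n:6][n:4](-c2cccc(-c3cccc(Cl)c3)c2)[n:8]1>>C[C:5]#[N+:8][N-:4]c1cccc(-c2cccc(Cl)c2)c1.[N:1]#[N:6]`: a methyl group sits on C5, and N4 bears a phenyl ring that carries a second phenyl ring at its meta position, with a chlorine atom meta to the link on that second ring. The step drawn here, read from left to right, is a loss of dinitrogen from a 2,5-disubstituted tetrazole to a nitrile imine.

Now let us go through it patiently. The reactant is a five-membered ring of one carbon and four nitrogens, and the atoms run C5, N1, N6, N4, N8 and back to C5. C5 and N4 are the two ring atoms with substituents; N1, N6 and N8 bear no group. N8 stands between the two substituted atoms and is bonded to both of them, while N1 and N6 are bonded to each other.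

Two bonds of the ring break in this step: C5-N1 and N4-N6. These two breaks set the N1 and N6 pair free as a molecule of its own, `[N:1]#[N:6]`, in which N1-N6 is drawn as a triple bond and each of the two atoms is bonded to the other alone. What remains is an open chain, `C[C:5]#[N+:8][N-:4]c1cccc(-c2cccc(Cl)c2)c1`. In it C5-N8 is drawn as a triple bond, and C5 bears the methyl group and N8. N8 carries a formal positive charge. N4 carries a formal negative charge and bears the aryl group and N8. The two phenyl rings and the chlorine atom stand unchanged on both sides of the arrow.

Counted from the reactant at its lowest located minimum: electronic energies, gas phase, geometries from B3LYP-D3(BJ)/def2-SVP throughout. 45.2 kcal/mol at M06-2X/def2-TZVP, 46.5 kcal/mol at ωB97M-V/def2-TZVP: this step's barrier moves by +1.3 kcal/mol between the two. That move has a median of +1.3 kcal/mol in its class (171 steps computed alike) and runs from +0.7 kcal/mol to +1.8 kcal/mol in eight of ten: this step lies inside that span. The barrier at M06-2X/def2-TZVP with the class's median added came within 0.6 kcal/mol of the barrier at ωB97M-V/def2-TZVP in eight of ten or more of these steps: allow for as much on a next step of the class. For this step the sum is 46.5 kcal/mol and the barrier at ωB97M-V/def2-TZVP 46.5 kcal/mol: 0.0 kcal/mol apart, within the allowance; with nothing added the two barriers lie 1.3 kcal/mol apart; this step is one of the 171 steps counted.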